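Bonds to make and break, by atom label, in `N#C[C:6]1=[C:10](C#N)[C@@:7]2(C3CCC3)[CH:2]=[CH:1][C@@H:5]1[CH2:9][CH2:8]2>>N#C[c:6]1[c:10](C#N)[c:7](C2CCC2)[cH:2][cH:1][cH:5]1.[CH2:9]=[CH2:8]`: C7-C8 and C5-C9 break, and C9-C8 rises to a double bond. As drawn, from left to right, this step is a retro-Diels-Alder loss of an alkene from a bicyclooctadiene to an arene.

Left side, one molecule. The bridgeheads are C5 and C7, and three bridges of two carbons each link them. One bridge runs C5, C6, C10, C7, with a cyano group on C6 and another on C10, and C10-C6 is a double bond. The second runs C5, C1, C2, C7, with one hydrogen on each of C1 and C2, and C1-C2 is a double bond. The third runs C5, C9, C8, C7, with two methylene carbons joined by a single bond.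

At the two bonds that break: C7 carries a cyclobutyl group, and its carbon neighbours are C2, C8, C10 and the attached cyclobutyl carbon. C5 carries one hydrogen, and its carbon neighbours are C1, C6 and C9.

Right side, two molecules. C8 and C9 leave as ethene. The other product is a benzene ring made of C5, C6, C10, C7, C2 and C1, in that order round the ring. It has cyano groups on the neighbouring carbons C6 and C10, the cyclobutyl group on C7 next to C10, and one hydrogen each on C2, C1 and C5. On the left, C7-C10, C7-C2, C6-C5 and C5-C1 are drawn single; on the right they are bonds of the benzene ring, as are C10-C6 and C1-C2.

The geometries come from B3LYP-D3(BJ)/def2-SVP and stay the same at both levels; reaction energies are differences between the separate, relaxed molecules of the two sides; the energies are electronic, in the gas phase. This step's reaction energy reads 1.5 kcal/mol at M06-2X/def2-TZVP and 4.8 kcal/mol at ωB97M-V/def2-TZVP; the shift is +3.3 kcal/mol. Within the class, over 149 counted steps, shifts run from +2.9 kcal/mol to +3.8 kcal/mol in eight cases of ten, with a median of +3.3 kcal/mol; this step, one of those counted, lies inside that span. On a further step of the class, add 3.3 kcal/mol to its reaction energy at M06-2X/def2-TZVP to estimate the one at ωB97M-V/def2-TZVP, allowing 0.5 kcal/mol (how far the span above reaches from its median); the margin is on the shift between the two levels alone, not on how accurate either level is. On this step 1.5 kcal/mol plus 3.3 kcal/mol gives 4.8 kcal/mol, which is the value computed at ωB97M-V/def2-TZVP to the tenth.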